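What can be said before any energy is on the table? The step as drawn is `C=CC[N+:7](=[CH2:6])[O-:1].COC[C:9](C)=[CH2:3]>>C=CC[N:7]1[CH2:6][CH2:3][C@:9](C)(COC)[O:1]1`. In the first molecule N7 bears a formal positive charge, an allyl group and O1, which bears the formal negative charge, and N7 is doubly bonded to the methylene carbon C6. In the second molecule the methylene end C3 is doubly bonded to C9, and C9 carries a methyl group and a methoxymethyl group. As drawn, from left to right, this step is a 1,3-dipolar cycloaddition of a nitrone to an alkene. Which bonds must change? Two bonds form, C6-C3 and O1-C9, and a ring of five atoms closes through N7. C6-N7 drops to a single bond, and C3-C9 drops to a single bond as well.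

What might one guess from this alone? The forecaster reasoned that an alkene with no activating group would be a poor partner and would push the barrier up. It thought that the two substituents on C9 would nudge the barrier up further. As for the energy balance, the forecaster reasoned that two pi bonds would be traded for two new single bonds, so the step should release energy. It thought that the loss of conjugation in the nitrone and the packing at C9 would reduce that gain.

A barrier means something only once its energy and its zero are named. What follows is electronic energy at ωB97M-V/def2-TZVP on geometries from B3LYP-D3(BJ)/def2-SVP in the gas phase, with each barrier counted from the separated molecules, wherever nothing else is named. The saddle point is endo, and its reacting atoms form a ring of five atoms. How high does it stand? The calculation arrives at a barrier that comes to 11.5 kcal/mol above the separated molecules, in electronic energy at ωB97M-V/def2-TZVP//B3LYP-D3(BJ)/def2-SVP in the gas phase. On the height of the climb, the blind forecast of 14.5 kcal/mol for the barrier in electronic energy above the separated molecules at ωB97M-V/def2-TZVP//B3LYP-D3(BJ)/def2-SVP in the gas phase lies 3.0 kcal/mol over the calculated value.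

Is the start of that count beyond question? The reactant end of the path is a complex of the two partners, and it offers a second zero. Counted from there, the step shows a barrier that comes to 16.9 kcal/mol above the complex of the two partners, in electronic energy at ωB97M-V/def2-TZVP//B3LYP-D3(BJ)/def2-SVP in the gas phase. How far apart do the two zeros lie on the level that made the geometries? Counted from the complex of the two partners the barrier in electronic energy at B3LYP-D3(BJ)/def2-SVP in the gas phase is 7.8 kcal/mol higher than counted from the separated molecules. Keep basis-set superposition in mind: with a double-zeta basis, partners that sit close use each other's basis functions, so the complex and the saddle point both come out a few kcal/mol too low relative to the separated molecules.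

That leaves the method itself. What happens when the structures stay put and only the energy evaluation changes? Keeping the structures of the saddle point and of the minima on both sides as B3LYP-D3(BJ)/def2-SVP gave them, the barrier in electronic energy above the separated molecules in the gas phase is 5.9 kcal/mol at B3LYP-D3(BJ)/def2-SVP, 13.7 kcal/mol at B3LYP/6-31G(d), 11.3 kcal/mol at ωB97X-D/6-311+G(d,p) and 11.5 kcal/mol at ωB97M-V/def2-TZVP. How far do two of these stand from the level that made the geometries? With B3LYP-D3(BJ)/def2-SVP as the reference, B3LYP/6-31G(d)//B3LYP-D3(BJ)/def2-SVP gives a barrier, counted from the separated molecules, that is 7.8 kcal/mol higher, in electronic energy in the gas phase. Likewise, with B3LYP-D3(BJ)/def2-SVP as the reference, ωB97X-D/6-311+G(d,p)//B3LYP-D3(BJ)/def2-SVP gives a barrier, counted from the separated molecules, that is 5.4 kcal/mol higher, in electronic energy in the gas phase.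

Where does the step lead once the ring has closed? The step delivers a reaction energy of -37.9 kcal/mol between the separate, relaxed molecules of the two sides, in electronic energy at ωB97M-V/def2-TZVP//B3LYP-D3(BJ)/def2-SVP in the gas phase. For the overall balance, the blind forecast of -32.0 kcal/mol for the reaction energy in electronic energy between the separate, relaxed molecules of the two sides at ωB97M-V/def2-TZVP//B3LYP-D3(BJ)/def2-SVP in the gas phase lies 5.9 kcal/mol over the calculated value. The path shows a reaction energy of -30.0 kcal/mol between the minima at the two ends of the path, in electronic energy at ωB97M-V/def2-TZVP//B3LYP-D3(BJ)/def2-SVP in the gas phase. The optimised minima yield a reaction energy of -24.1 kcal/mol between the minima at the two ends of the path, in electronic energy at B3LYP-D3(BJ)/def2-SVP in the gas phase.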